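The bonds we have to deal with are all in this drawing: `CC[N:5]=[N+:3]=[N-:6].COB(OC)/[CH:4]=[CH:1]/C>>CC[N:5]1[N:3]=[N:6][C@@H:4](B(OC)OC)[C@@H:1]1C`. N5-C1 and N6-C4 are the two new bonds. C1-C4 drops to a single bond, and N5-N3 drops to a single bond. N5 carries the ethyl group, C1 the methyl group, and C4 the boron with its two methoxy groups. The step drawn here, read from left to right, is a 1,3-dipolar cycloaddition of an azide to an alkene. Between the two sides stands a saddle point, and there the reacting atoms form a ring of five atoms.

We have one set of structures to work with: the saddle point and the minima on both sides are optimised at B3LYP-D3(BJ)/def2-SVP, and every other level on our board is a single point on those geometries. Two questions stand open. How high is the barrier? And how far does that number differ from one level to the next?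

Let us fix our convention. Here the level is B3LYP-D3(BJ)/def2-SVP in the gas phase, energies are told in electronic energy and a barrier is measured from the separated molecules, save where something else is named. The calculation gives a barrier that comes to 8.6 kcal/mol above the separated molecules, in electronic energy at B3LYP-D3(BJ)/def2-SVP in the gas phase. For the step as a whole we write down a reaction energy of -27.7 kcal/mol between the separate, relaxed molecules of the two sides, in electronic energy at B3LYP-D3(BJ)/def2-SVP in the gas phase. That pair is our reference on the board.

Now we go through the single points. We begin with ωB97X-D/def2-SVP, which keeps the basis set of the geometry's level. The single point there delivers a barrier that comes to 12.4 kcal/mol above the separated molecules, in electronic energy at ωB97X-D/def2-SVP//B3LYP-D3(BJ)/def2-SVP in the gas phase. The step as a whole comes out with a reaction energy of -34.9 kcal/mol between the separate, relaxed molecules of the two sides, in electronic energy at ωB97X-D/def2-SVP//B3LYP-D3(BJ)/def2-SVP in the gas phase. From B3LYP-D3(BJ)/def2-SVP to ωB97X-D/def2-SVP//B3LYP-D3(BJ)/def2-SVP the barrier, counted from the separated molecules, rises by 3.8 kcal/mol; both barriers are in electronic energy in the gas phase.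

Next we take a different functional and a different basis set together, in PBE0-D3(BJ)/def2-TZVP. Here the calculation finds a barrier that comes to 12.6 kcal/mol above the separated molecules, in electronic energy at PBE0-D3(BJ)/def2-TZVP//B3LYP-D3(BJ)/def2-SVP in the gas phase. Across the step we note a reaction energy of -29.4 kcal/mol between the separate, relaxed molecules of the two sides, in electronic energy at PBE0-D3(BJ)/def2-TZVP//B3LYP-D3(BJ)/def2-SVP in the gas phase. From B3LYP-D3(BJ)/def2-SVP to PBE0-D3(BJ)/def2-TZVP//B3LYP-D3(BJ)/def2-SVP the barrier, counted from the separated molecules, rises by 4.0 kcal/mol; both barriers are in electronic energy in the gas phase.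

The remaining level on our board is M06-2X/6-311+G(d,p). Its single point yields a barrier that comes to 13.9 kcal/mol above the separated molecules, in electronic energy at M06-2X/6-311+G(d,p)//B3LYP-D3(BJ)/def2-SVP in the gas phase. For the whole step we read a reaction energy of -30.6 kcal/mol between the separate, relaxed molecules of the two sides, in electronic energy at M06-2X/6-311+G(d,p)//B3LYP-D3(BJ)/def2-SVP in the gas phase. From B3LYP-D3(BJ)/def2-SVP to M06-2X/6-311+G(d,p)//B3LYP-D3(BJ)/def2-SVP the barrier, counted from the separated molecules, rises by 5.3 kcal/mol; both barriers are in electronic energy in the gas phase.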